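Which bonds have to be made and broken, by atom label, in `CC(C)/[CH:1]=[S+:9]/[O-:3].C[C:5](C)=[CH:7]C(F)(F)F>>CC(C)[C@H:1]1[S:9][O:3][C@H:7](C(F)(F)F)[C:5]1(C)C`, and what barrier does the step have? The step drawn here, read from left to right, is a 1,3-dipolar cycloaddition of a sulfine (a thiocarbonyl oxide) to an alkene.

The two bonds to be made are C1-C5 and O3-C7. C1-S9 drops to a single bond, and C5-C7 drops to a single bond. The sulfine `CC(C)/[CH:1]=[S+:9]/[O-:3]` brings three of the reacting atoms. C1 bears one hydrogen and an isopropyl group and is doubly bonded to S9. S9 carries a formal positive charge and a single bond to O3, and O3 carries a formal negative charge. The alkene `C[C:5](C)=[CH:7]C(F)(F)F` brings the other two. C5 bears two methyl groups, C7 bears one hydrogen and a trifluoromethyl group, and a double bond joins them. The new carbon-carbon bond links C1 to the carbon with the two methyl groups, and the new carbon-oxygen bond links O3 to the carbon with the trifluoromethyl group. At the saddle point the reacting atoms form a ring of five atoms, and the transition state is exo.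

The product `CC(C)[C@H:1]1[S:9][O:3][C@H:7](C(F)(F)F)[C:5]1(C)C` has a new five-membered ring of C1, S9, O3, C7 and C5, with no formal charge on any atom. In that ring C1 bears its hydrogen and isopropyl group, C5 its two methyl groups, and C7 its hydrogen and trifluoromethyl group, while S9 is bonded to C1 and O3 alone. C1 and C7 are stereocentres as drawn.

Geometries from B3LYP-D3(BJ)/def2-SVP; on them electronic energies in the gas phase, barriers from the separated molecules. +12.8 kcal/mol: by so much this step's barrier moves from B3LYP-D3(BJ)/def2-SVP, 10.7 kcal/mol, to ωB97M-V/def2-TZVP, 23.5 kcal/mol. Over 423 steps of the class, computed alike, that change has a median of +11.7 kcal/mol; its middle eight tenths run from +10.7 kcal/mol to +12.6 kcal/mol: this step lies over the upper end of that span. A next step of this class computed alike: its barrier at B3LYP-D3(BJ)/def2-SVP plus the class's median, give or take 1.0 kcal/mol, is what to expect at ωB97M-V/def2-TZVP: it held in eight of ten or more of these steps. Tried on this step: 22.4 kcal/mol expected, 23.5 kcal/mol found at ωB97M-V/def2-TZVP: off by 1.1 kcal/mol, outside the allowance.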